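The ring in which the bonds change has five atoms at the saddle point, and the reaction as drawn names them: `CC(=O)[CH:5]=[N+:1]=[N-:6].C[C:9]([N+](=O)[O-])=[CH2:4]>>CC(=O)[C@@H:5]1[N:1]=[N:6][C@:9](C)([N+](=O)[O-])[CH2:4]1`. On the left stand a diazo ketone and a nitroalkene. Start with the diazo ketone. Its chain runs C5, N1, N6: C5 carries the acetyl group and one hydrogen, N1 bears the formal plus charge, and N6, at the end of the chain, bears the formal minus charge. The nitroalkene brings the carbon-carbon double bond C4-C9. C4 is a methylene end, and C9 carries a methyl group and the nitro group. Three atoms from one molecule and two from the other make up the ring of the transition state, and in that transition state the carbonyl of the acetyl group is s-trans to the C5-N1 bond.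

The labels on the right say which end goes where. C5-C4 forms and N6-C9 forms in the same step. So the carbon with the acetyl group is joined to the methylene end, and the terminal nitrogen is joined to the carbon with the nitro group. C5-N1 drops to a single bond, and C4-C9 drops to a single bond. The N1-N6 bond is drawn double on both sides of the arrow, and the formal charges on N1 and N6 are gone from the right-hand structure. No atom is lost: the product holds every atom of both molecules. What comes out is a five-membered ring of three carbons and two nitrogens, with a nitrogen-nitrogen double bond in it. C5 and C9 are both stereocentres in the drawn product, and C9 holds four different groups: the methyl group, the nitro group, N6 and C4.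

Each number in a solvent rests on single points at the gas-phase geometries, in electronic energy at B3LYP-D3(BJ)/def2-SVP, and is set against the gas phase; the barrier is counted from the complex of the two partners; up to 0.5 kcal/mol counts as about the same. The calculation gives the cycloaddition a barrier of 15.2 kcal/mol in the gas phase. The acetyl group stands on C5 on both sides of the arrow. With the conductor-like model, acetonitrile lowers the barrier by 0.4 kcal/mol; toluene lowers it by 0.2 kcal/mol: both count as about the same as in the gas phase. The nitro group stands on C9 on both sides of the arrow. With SMD, acetonitrile lowers the barrier by 0.7 kcal/mol; toluene lowers it by 0.1 kcal/mol: the second counts as about the same as in the gas phase. C4 keeps its two hydrogens in the drawn product. For each solvent the two continuum models, the conductor-like one and SMD, give barriers within 0.5 kcal/mol of each other. Charges are IAO charges. The labelled atoms are C5, N1 and N6 of the diazo ketone and C4 and C9 of the nitroalkene: C5-C4 and N6-C9 form, C5-N1 and C4-C9 drop to single bonds, and N1-N6 is drawn double on both sides. The labelled atoms bear 0.29 e less charge, whatever its sign, at the transition state than at the reactant end of the path. Take 100 steps computed alike whose labelled atoms bear over 0.10 e less charge, signs aside, at the transition state: acetonitrile in the conductor-like model lowers the barrier in 31 of them, leaves it about the same in 36 and raises it in 33; this step is among the 36 with about the same barrier; in SMD acetonitrile lowers this step's barrier.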